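`C/[CH:5]=[CH:9]/[CH:1]=[CH:3]/Cl.COC(=O)[CH:7]=[CH2:8]`

I start with the ring in which the bonds change. At the saddle point the reacting atoms close a ring of six: C5, C9, C1, C3, C7, C8. I trace where they come from. Four of them belong to the diene `C/[CH:5]=[CH:9]/[CH:1]=[CH:3]/Cl`. Its chain runs C5, C9, C1, C3. C5 carries the methyl group. C3 carries the chlorine. The other two belong to the alkene `COC(=O)[CH:7]=[CH2:8]`. C7 carries the ester group. C8 is the methylene end.

Now the bonds. C5-C8 forms. C3-C7 forms. That ties each end of the diene to one carbon of the alkene. Inside the diene, C5-C9 drops to a single bond. C1-C3 drops to a single bond. Between them, C9-C1 rises to a double bond. In the alkene, C8-C7 drops to a single bond. I check this against the product `COC(=O)[C@@H:7]1[C@H:3](Cl)[CH:1]=[CH:9][C@H:5](C)[CH2:8]1`. Chlorine on C3 stands next to the ester on C7. Good. The diene is s-cis at the saddle point, and the approach is endo.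

The geometries come from B3LYP-D3(BJ)/def2-SVP: the saddle point and the minima on both sides. Every other level is a single point on these same structures.

What is open? How high is the barrier at the geometry's own level? What does each of the other levels make of it? What of the reaction energy?

I fix the convention before any energy: unless something else is named, an energy here is an electronic energy at B3LYP-D3(BJ)/def2-SVP in the gas phase, and a barrier is counted from the separated molecules.

The barriers come next, one functional after another. In the calculation, on the geometries optimised at B3LYP-D3(BJ)/def2-SVP, the saddle point's and those of the minima on both sides, the barrier in electronic energy above the separated molecules in the gas phase comes to 9.8 kcal/mol at B3LYP-D3(BJ)/def2-SVP, 14.6 kcal/mol at B3LYP-D3(BJ)/def2-TZVP, 13.9 kcal/mol at M06-2X/6-311+G(d,p), 16.3 kcal/mol at M06-2X/def2-TZVP, 17.1 kcal/mol at ωB97M-V/def2-TZVP and 18.9 kcal/mol at ωB97X-D/def2-TZVP.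

Now the reaction energy. At the geometry's own level I find a -45.4 kcal/mol reaction energy in electronic energy between the separate, relaxed molecules of the two sides at B3LYP-D3(BJ)/def2-SVP in the gas phase. The same functional with the other basis set yields a -37.2 kcal/mol reaction energy in electronic energy between the separate, relaxed molecules of the two sides at B3LYP-D3(BJ)/def2-TZVP//B3LYP-D3(BJ)/def2-SVP in the gas phase. The next level has a -47.4 kcal/mol reaction energy in electronic energy between the separate, relaxed molecules of the two sides at M06-2X/6-311+G(d,p)//B3LYP-D3(BJ)/def2-SVP in the gas phase. Then comes a -43.8 kcal/mol reaction energy in electronic energy between the separate, relaxed molecules of the two sides at M06-2X/def2-TZVP//B3LYP-D3(BJ)/def2-SVP in the gas phase. Then a -46.4 kcal/mol reaction energy in electronic energy between the separate, relaxed molecules of the two sides at ωB97M-V/def2-TZVP//B3LYP-D3(BJ)/def2-SVP in the gas phase. The sixth level returns a -44.2 kcal/mol reaction energy in electronic energy between the separate, relaxed molecules of the two sides at ωB97X-D/def2-TZVP//B3LYP-D3(BJ)/def2-SVP in the gas phase.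

Now the shifts of the barrier, in the same order of levels. To begin, going from B3LYP-D3(BJ)/def2-SVP to B3LYP-D3(BJ)/def2-TZVP//B3LYP-D3(BJ)/def2-SVP, in electronic energy in the gas phase, raises the barrier, counted from the separated molecules, by 4.7 kcal/mol. Next, going from B3LYP-D3(BJ)/def2-SVP to M06-2X/6-311+G(d,p)//B3LYP-D3(BJ)/def2-SVP, in electronic energy in the gas phase, raises the barrier, counted from the separated molecules, by 4.1 kcal/mol. Then, going from B3LYP-D3(BJ)/def2-SVP to M06-2X/def2-TZVP//B3LYP-D3(BJ)/def2-SVP, in electronic energy in the gas phase, raises the barrier, counted from the separated molecules, by 6.5 kcal/mol. Further on, going from B3LYP-D3(BJ)/def2-SVP to ωB97M-V/def2-TZVP//B3LYP-D3(BJ)/def2-SVP, in electronic energy in the gas phase, raises the barrier, counted from the separated molecules, by 7.3 kcal/mol. And to close the list, going from B3LYP-D3(BJ)/def2-SVP to ωB97X-D/def2-TZVP//B3LYP-D3(BJ)/def2-SVP, in electronic energy in the gas phase, raises the barrier, counted from the separated molecules, by 9.1 kcal/mol.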